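What could the forecaster see? It saw the two structures, the bonds that change, the level and the medium. It saw no number of the calculation. No energy, no length, no charge.

I start where it started. The step as drawn is `[CH2:6]=[O+:2][O-:1].CN(C)[CH:5]=[CH2:3]>>CN(C)[C@@H:5]1[O:1][O:2][CH2:6][CH2:3]1`. As drawn, from left to right, this step is a 1,3-dipolar cycloaddition of a carbonyl oxide to an alkene. Partner A is `[CH2:6]=[O+:2][O-:1]`, which bears O1, O2 and C6, and partner B is `[CH2:3]=[CH:5]N(C)C`, which bears C3 and C5.

I read the drawing. C5 bears the dimethylamino group. C3 is a bare methylene end. C6 is the methylene end of the dipole. O2 is its middle atom, with the positive formal charge. O1 is its terminal oxygen, with the negative one. Two bonds form: C6-C3 and O1-C5. C6-O2 drops to a single bond. C3-C5 drops to a single bond. O1 and O2 stay joined. The product is a ring of five atoms.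

Now the forecaster's reasoning, kept short. The forecaster reasoned that the nitrogen lone pair would push electron density onto C3. It reasoned that C3 would be the nucleophilic end of partner B. C5 should be able to carry positive charge. The forecaster judged C6 to be the electrophilic end of the dipole. The terminal O1 was thought to be negative and nucleophilic. C3 should attack C6, and O1 should then close onto C5. The forecaster expected a moderately short C6-C3 distance at the transition state. The O1-C5 distance should stay long, since that bond would form mainly after the charge transfer. The forecaster reasoned that the two partners were well matched, so the electronic barrier should be very small. What remained of the free-energy barrier would come mostly from bringing two molecules together and freezing rotations. The forecaster expected a low barrier. Both partners should distort only slightly, and the bonds should still be long at that point. The forecaster concluded that the transition state would be early.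

I turn to the calculation. It locates a saddle point with a single imaginary frequency of 142i cm-1. C6-C3 makes up 72% of the stretching of the two forming bonds in the imaginary mode, and O1-C5 makes up 28% of the stretching of the two forming bonds in the imaginary mode.

I take the bond between the two methylene ends. The optimised structure has a C6-C3 distance of 2.35 Å at the transition state. The forecast of 2.15 Å for C6-C3 is 0.20 Å shorter than the calculated value.

Next, the oxygen end. There I find an O1-C5 distance of 3.07 Å. The forecast of 2.70 Å for O1-C5 is 0.37 Å shorter than the calculated value.

For scale, I look at the finished ring. It has a C6-C3 distance of 1.53 Å at the product end of the path and an O1-C5 distance of 1.46 Å.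

Distances alone leave me short of a measure. Bond orders are Wiberg bond orders in the IAO basis and charges are IAO charges, at B3LYP-D3(BJ)/def2-SVP. The saddle point carries a C6-C3 bond order of 0.27 at the transition state and an O1-C5 bond order of 0.06. The two drawn double bonds stand beside them, with a C6-O2 bond order of 1.43 and a C3-C5 bond order of 1.54. C6-C3 stands at 17% of its change in bond order, and O1-C5 stands at 6% of its change in bond order. The two forming bonds have made 11% of their change in bond order on average. The blind forecast that the transition state would be early holds: the transition state is early.

Orbitals next. The gap from the HOMO of partner A to the LUMO of partner B at B3LYP-D3(BJ)/def2-SVP, 7.8 eV, is larger than the gap from the HOMO of partner B to the LUMO of partner A at B3LYP-D3(BJ)/def2-SVP, 2.7 eV. Electrons move as well: partner B has given up 0.22 e of charge at the transition state, and partner A has taken up 0.22 e of charge at the transition state.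

Now I want the energies. Barriers are counted from the separated molecules; unless something else is named they are given in free energy (harmonic, 1 atm), in the gas phase, at ωB97M-V/def2-TZVP//B3LYP-D3(BJ)/def2-SVP. Bending the partners into shape has its price: the electronic distortion energy of partner A at B3LYP-D3(BJ)/def2-SVP in the gas phase, 4.5 kcal/mol, is larger than that of partner B, 3.3 kcal/mol. Against that stands an electronic interaction energy of -19.1 kcal/mol between the two distorted partners at the transition state at B3LYP-D3(BJ)/def2-SVP in the gas phase. The step as a whole comes with a reaction energy in free energy (harmonic, 1 atm) between the separate, relaxed molecules of the two sides at ωB97M-V/def2-TZVP//B3LYP-D3(BJ)/def2-SVP in the gas phase that comes to -53.4 kcal/mol.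

Last, the climb itself. The barrier in free energy (harmonic, 1 atm) above the separated molecules in the gas phase, always with the saddle point and the minima on both sides as optimised at B3LYP-D3(BJ)/def2-SVP, comes to 2.4 kcal/mol at B3LYP-D3(BJ)/def2-SVP, 7.0 kcal/mol at B3LYP/6-31G(d), 5.5 kcal/mol at M06-2X/def2-TZVP, 7.3 kcal/mol at ωB97X-D/def2-TZVP and 6.5 kcal/mol at ωB97M-V/def2-TZVP. The blind forecast of 7.0 kcal/mol for the barrier in free energy (harmonic, 1 atm) above the separated molecules at ωB97M-V/def2-TZVP//B3LYP-D3(BJ)/def2-SVP in the gas phase lies 0.5 kcal/mol over the calculated value and counts as a hit.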